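`Cl[C:10]1=[CH:4][CH2:7][CH2:1][CH:6]=[CH:3]1.N#C/[CH:8]=[CH:11]/C#N`

On the board you have a six-membered ring with a chlorine on C10, and an alkene whose two carbons, C8 and C11, each bear a cyano group and a hydrogen: `Cl[C:10]1=[CH:4][CH2:7][CH2:1][CH:6]=[CH:3]1.N#C/[CH:8]=[CH:11]/C#N>>Cl[c:10]1[cH:4][cH:7][cH:1][cH:6][cH:3]1.N#C[CH2:8][CH2:11]C#N`. As drawn, from left to right, this step is a transfer of two hydrogens from a dihydroarene to an alkene, drawn as one step.

Which ring atoms do you watch? C7 and C1, two neighbouring carbons that each carry two hydrogens and nothing else beyond the ring. Their other neighbours, C4 and C6, are the ends of a diene: C10-C4 and C6-C3 are the double bonds as drawn, joined through C3-C10. The chlorine stands on an inner carbon of that diene, two bonds from C7 and three from C1. And on the alkene? C8 and C11 share a double bond, and the two cyano groups stand trans across it.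

Where does each hydrogen go? H7 passes from C7 to C8: H7-C7 breaks and H7-C8 forms. H1 passes from C1 to C11: C1-H1 breaks and H1-C11 forms. C8-C11 drops to a single bond. What happens in the ring? C7-C1, C7-C4, C1-C6 and C3-C10, all single as drawn on the left, gain double-bond character, while C6-C3 and C10-C4, drawn double, give up part of theirs.

What is new on the right? The ring is now a benzene ring, chlorobenzene, with one hydrogen each on C7 and C1. In the other product, C8 and C11 each bear two hydrogens and a cyano group, in a saturated chain.

Electronic energies in the gas phase, barriers from the separated molecules; both levels on geometries from B3LYP-D3(BJ)/def2-SVP. This step's barrier reads 27.2 kcal/mol at B3LYP/def2-SVP and 19.6 kcal/mol at B3LYP-D3(BJ)/def2-SVP, a move by -7.6 kcal/mol. Over 33 steps of the class, computed alike, that change has a median of -8.2 kcal/mol; its middle eight tenths run from -10.6 kcal/mol to -5.1 kcal/mol: this step lies inside that span. For a next step of this class computed alike: add the class's median to the barrier at B3LYP/def2-SVP and allow for 3.1 kcal/mol: in eight of ten or more of these steps the sum lay that near the barrier at B3LYP-D3(BJ)/def2-SVP. This step's own sum, 19.0 kcal/mol, misses its barrier at B3LYP-D3(BJ)/def2-SVP by 0.6 kcal/mol: within the allowance; taken as it is, the barrier at B3LYP/def2-SVP misses that at B3LYP-D3(BJ)/def2-SVP by 7.6 kcal/mol; this step is one of the 33 steps counted. On the same geometries the more reliable ωB97M-V/def2-TZVP gives this step a barrier of 30.5 kcal/mol.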